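Bonds to make and break in `O=[C:4]1[CH2:1][CH2:5][O:7]1>>O=[C:4]=[O:7].[CH2:1]=[CH2:5]`, by label: C1-C4 breaks, C5-O7 breaks, C1-C5 rises to a double bond, O7-C4 rises to a double bond.

Note to self: get the reactant straight. It is a four-membered ring of three carbons and one oxygen, a lactone. C4 is the carbonyl carbon, carrying an unlabelled oxygen outside the ring. O7 is the ring oxygen, bonded to C4 and to C5. C1 and C5 are the two methylene groups, bonded to each other. C1 is the one attached to the carbonyl carbon, and C5 is the one attached to the ring oxygen.

Now walk round the ring: C4-C1, C1-C5, C5-O7, O7-C4. That makes four ring bonds, and every one of them is on the list above. The two that break lie opposite each other, and so do the two that rise to double bonds.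

Cut C1-C4 and C5-O7 and the ring opens into two fragments. One holds C1 and C5, and it is ethene, with a double bond between the two methylene ends. The other holds C4, O7 and the carbonyl oxygen, and it is carbon dioxide. C4 ends with two oxygens, each double-bonded to it. The bond from C4 to the carbonyl oxygen is double on both sides of the arrow.

Bookkeeping: no hydrogen moves, and each methylene group keeps its two hydrogens. No atom carries a formal charge on either side of the arrow. One neutral molecule goes in, two neutral molecules come out.

What does it cost to reach the saddle point between this ring and the two molecules?

No structure was relaxed in a solvent: each number there rests on single points at the gas-phase geometries and is set against the gas phase; energies are electronic, at B3LYP-D3(BJ)/def2-SVP, the barrier counted from the minimum at the reactant end of the path; 0.5 kcal/mol or less counts as about the same.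

The calculation finds a barrier of 41.0 kcal/mol in the gas phase for this ring cleavage.

Acetonitrile lowers the barrier by 1.1 kcal/mol in the conductor-like model and lowers it by 0.8 kcal/mol in SMD.

Toluene lowers the barrier by 0.5 kcal/mol in the conductor-like model and lowers it by 0.2 kcal/mol in SMD: both count as about the same as in the gas phase.

Acetonitrile leaves the barrier 0.6 kcal/mol below where toluene leaves it, both in the conductor-like model.

Charges are IAO charges.

The labelled atoms are the four ring atoms as drawn, C1, C4, C5 and O7, and the bonds that change at them are the four ring bonds: C1-C4 and C5-O7 break, while C1-C5 and O7-C4 rise to double bonds.

At the transition state the labelled atoms bear 0.25 e more charge, signs aside, than at the reactant end of the path.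

In every 100 steps computed alike whose labelled atoms bear over 0.10 e more charge, signs aside, at the transition state, acetonitrile in the conductor-like model lowers the barrier in 73, raises it in 7 and leaves it about the same in 20: this step belongs to the 73 with the lower barrier; in SMD acetonitrile lowers this step's barrier.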